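Notes to self on a pair of ring closures that differ in one group. Hydroxy member: `C[C-:2]=[N+:9]=[C:5](O)[N:3]=[C:8]=N>>[H]/N=[C:8]1/[C:2](C)=[N:9][C:5](O)=[N:3]1`. Hydrogen member: `C[C-:2]=[N+:9]=[CH:5][N:3]=[C:8]=N>>[H]/N=[C:8]1/[C:2](C)=[N:9][CH:5]=[N:3]1`. As drawn, both chains run from a methyl-bearing C2 with a formal negative charge, through N9 with a formal positive charge, to C5, then N3, then C8, which carries a terminal nitrogen. The new bond is C8-C2, and it closes a five-membered ring. The varied group sits on C5, between N9 and N3. C5 itself takes no part in the new bond; it stands one atom away from C2 (through N9) and one atom away from C8 (through N3).

What would one guess from the drawings alone? The forecaster reasoned, mistakenly, that the negative charge on C2 is spread into N9 in the open chain; that charge is in fact shared with C5, the far end of the dipole. It reasoned that an oxygen lone pair on C5 could share the positive charge of N9. C2 would then keep its charge to itself and should attack C8 at a smaller price. The forecaster also thought a substituent on C5 would nudge the chain toward ring closure. It expected part of a product-side stabilisation by the oxygen to be felt on the way up. The forecaster judged all these effects moderate and expected a clear preference for the hydroxy member with a gap that is not large.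

Convention for energies: unless something else is named, an energy here is an electronic energy at ωB97M-V/def2-TZVP on geometries from B3LYP-D3(BJ)/def2-SVP in the gas phase, and a barrier is counted from the minimum at the reactant end of the path. On which member comes out where, the blind forecast that the hydroxy member would have the lower barrier holds: the barrier in electronic energy above the minimum at the reactant end of the path at ωB97M-V/def2-TZVP//B3LYP-D3(BJ)/def2-SVP in the gas phase for the hydroxy member, 6.3 kcal/mol, is lower than that for the hydrogen member, 12.7 kcal/mol. Going from one member to the other, the barrier in electronic energy above the minimum at the reactant end of the path at ωB97M-V/def2-TZVP//B3LYP-D3(BJ)/def2-SVP in the gas phase of the hydroxy member lies 6.4 kcal/mol below that of the hydrogen member. As for the size of that difference: the blind forecast of 2.0 kcal/mol for the gap by which the hydroxy member would lie below the other, both barriers taken in electronic energy above the minimum at the reactant end of the path at ωB97M-V/def2-TZVP//B3LYP-D3(BJ)/def2-SVP in the gas phase, came out 4.4 kcal/mol too small.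

Now the two transition states, side by side. For their place on the path, the calculation finds that the transition state is early in both members. A word on terms: by bond order is meant the Wiberg bond order in the IAO basis, by charge the IAO charge, at B3LYP-D3(BJ)/def2-SVP. The two ends of the new bond are the atoms to check. At the end next to the terminal nitrogen, the charge on C8 at the transition state of the hydrogen member, 0.28 e, is more negative than that at the transition state of the hydroxy member, 0.33 e. At the methyl-bearing end, the charge on C2 at the transition state of the hydroxy member, -0.05 e, is more negative than that at the transition state of the hydrogen member, 0.03 e. Where the step ends is the other thing to note: the reaction energy in electronic energy between the minima at the two ends of the path at ωB97M-V/def2-TZVP//B3LYP-D3(BJ)/def2-SVP in the gas phase for the hydrogen member, -53.1 kcal/mol, is higher than that for the hydroxy member, -67.3 kcal/mol. At the geometry's own level the hydroxy member has a 9.1 kcal/mol barrier in electronic energy above the minimum at the reactant end of the path at B3LYP-D3(BJ)/def2-SVP in the gas phase for the hydroxy member. The hydrogen member has a 16.4 kcal/mol barrier in electronic energy above the minimum at the reactant end of the path at B3LYP-D3(BJ)/def2-SVP in the gas phase for the hydrogen member.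

Which charge at the transition state goes with the barrier in this pair?

In this pair the lower barrier in electronic energy above the minimum at the reactant end of the path at ωB97M-V/def2-TZVP//B3LYP-D3(BJ)/def2-SVP in the gas phase goes with the more negative charge on C2 at the transition state.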